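Bonds to account for in `CC[C@@H:5](Cc1ccccc1)[C:8](=O)[CH:2]=[N+:9]=[N-:7]>>CC[C@@H:5](Cc1ccccc1)[CH:2]=[C:8]=O.[N:9]#[N:7]`: C5-C2 forms, C5-C8 breaks and C2-N9 breaks, which shifts C5 from C8 over to C2 and takes N9 and N7 off the carbon chain. The reactant is an open-chain ketone, neutral overall. Its carbonyl carbon, C8, has two carbon neighbours, C5 on one side and C2 on the other. C2 carries one hydrogen and the diazo group, with N9 bound to C2 and N7 at the far end; the formal charges are plus on N9 and minus on N7. C5 is a saturated stereocentre holding one hydrogen, an ethyl group and a benzyl group. The phenyl ring of that benzyl group is the one ring in the molecule, six carbons, one methylene away from C5. Two molecules come out of the step. N9 and N7 leave as a nitrogen molecule, joined by a triple bond, with neither atom charged. In the other product, a ketene, C8-C2 rises to a double bond. C8 now bears just C2 and the oxygen, with a double bond to each, and C2 bears C5, its hydrogen and C8.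

47 reactions that we have computed ourselves make up a card (a summary in numbers, counted over reactions of one class) of this reaction's class: each is, as drawn, a Wolff rearrangement; these reactions all start from a diazoketone whose carbonyl carbon is bound to a CH2 group or a saturated CH group. All energies here are electronic, at ωB97M-V/def2-TZVP//B3LYP-D3(BJ)/def2-SVP in the gas phase, and a barrier is measured from the minimum at the reactant end of the path. With 33.9 kcal/mol as their median, eight of ten of the card's barriers fall between 32.7 kcal/mol and 37.0 kcal/mol. The card's test on itself: each member is left out in turn and given the median of the others; the mean absolute error is 1.4 kcal/mol, and 81% of the estimates lie within two kcal/mol. The estimate for this reaction is 33.9 kcal/mol: the median of the members beside it. 39.1 kcal/mol is the barrier from this reaction's own calculation. The range of eight in ten of the card's barriers has this one over its upper end. The estimate came out 5.2 kcal/mol too low, a miss larger than the card's mean error of 1.4 kcal/mol. At the saddle point, the card has C5-C2 between 2.21 Å and 2.28 Å in eight of ten reactions and estimates 2.24 Å; calculated: 2.29 Å; the card has C5-C8 between 1.59 Å and 1.66 Å in eight of ten reactions and estimates 1.61 Å; calculated: 1.67 Å; the card has C2-N9 between 2.09 Å and 2.22 Å in eight of ten reactions and estimates 2.15 Å; calculated: 2.16 Å.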